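On seeing `[CH2:8]=[CH:6][c:9]1c(CN(/C=C/C(=O)C)Cc2ccccc2)c(=O)c2c(cccc2)o1.F[C:4](F)F>>C(/C(C)=O)=C\N(Cc1[c:9](oc2ccccc2c1=O)[CH:6][CH2:8][C:4](F)(F)F)Cc1ccccc1`, the forecaster thought of a strongly electrophilic radical attacking a terminal vinyl carbon.

I fix the atoms before going on. C4 is the radical carbon of the trifluoromethyl radical. C8 is the methylene end of the vinyl group, and C6 is its neighbour. C9 is the ring carbon that bears the vinyl group, and the ring oxygen stands beside it. C8-C4 forms. C8-C6 becomes a single bond. In the product the unpaired electron stands on C6.

The step is an addition of a carbon radical to the methylene carbon of a vinyl arene.

Now I retrace the reasoning. The forecaster reasoned that attack at C8 would give a radical conjugated with C9 and the pyranone ring. It pictured that radical as much like a benzylic one. It reasoned that one new carbon-carbon bond would cost only an alkene pi bond, so the step should be strongly exothermic. It concluded that so reactive a radical should have an easy climb and an early transition state.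

One brake should come from polarity. The forecaster judged the vinyl group a less willing electron donor than a simple styrene. It reasoned that the electrophilic radical would gain less from charge transfer, and that this would raise the barrier slightly. Donation from the ring oxygen and delocalization into the ring should keep that effect modest. The forecaster judged the distant enaminone and benzyl groups of little weight.

Then came the free energy. The forecaster assumed that the translational entropy penalty would largely be paid before the barrier was counted. It expected lost soft motions and zero-point changes to put the free energy barrier a little over the electronic one. It expected the forming C8-C4 bond to be stretched at that early transition state.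

I write both guesses down and turn to the calculation.

The scale is gas-phase free energy (Grimme's treatment of low modes, 298 K, 1 atm), from the partners' complex. The origin of both geometries and energies is OrbMol v2, a neural network potential.

How high is the climb? This step has a barrier of 3.4 kcal/mol. The blind guess of 4.0 kcal/mol for the barrier lies 0.6 kcal/mol over the calculated value. The barrier starts from a single conformer and arrangement of the partners, and a lower one is not ruled out.

I turn to the balance of the step, with a reaction energy that comes to -42.7 kcal/mol between the two end minima.

Now the geometry. For the vinyl bond I set three pictures side by side: C8-C6 at 1.33 Å at the reactant end of the path, C8-C6 at 1.34 Å in the transition structure and C8-C6 at 1.49 Å at the path's end. The link between the vinyl group and the ring gets the same treatment: C6-C9 at 1.47 Å at the path's start, C6-C9 at 1.46 Å in the transition structure and C6-C9 at 1.39 Å at the product end.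

The new bond remains. The finished bond shows a C8-C4 distance of 1.51 Å at the path's end. The picture I committed on shows C8-C4 at 2.54 Å at the saddle point. The guess of 2.38 Å for C8-C4 is 0.16 Å shorter than the calculated value. The potential was fitted to ωB97M-V in def2-TZVPD.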